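`Fc1ccccc1[C:4]1=[C:9](C(F)(F)F)[CH2:7][C:8](=[O:2])[CH2:6]1`

Let us start with the ring on the board. The reactant holds a five-membered ring. The ketone carbon C8 carries O2 and sits between two methylene carbons, C6 and C7. C6 is joined to C4, which bears the ortho-fluorophenyl group. C7 is joined to C9, which bears the trifluoromethyl group. C4 and C9 share the ring double bond.

We write the step out in full: `Fc1ccccc1[C:4]1=[C:9](C(F)(F)F)[CH2:7][C:8](=[O:2])[CH2:6]1>>[O+:2]#[C-:8].Fc1ccccc1[C:4](=[CH2:6])[C:9](C(F)(F)F)=[CH2:7]`. The step drawn here, read from left to right, is a cheletropic loss of carbon monoxide from a cyclic ketone to a diene. Reading the two sides, we see that C6-C8 breaks and C7-C8 breaks, and C8 leaves with O2 as carbon monoxide. C6-C4 rises to a double bond. C9-C7 rises to a double bond. C4-C9 drops to a single bond. C8-O2 rises to a triple bond.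

What should this cost us? From the structures one would expect a demanding climb. The forecaster reasoned that two ordinary carbon-carbon single bonds must stretch before the new double bonds are much developed. It reasoned that the aryl and trifluoromethyl groups sit on carbons that keep their bonds, and that they should give little help. The forecaster expected a barrier close to that of the parent ring.

The forecaster judged that the bonds lost and the bonds gained should come close to balance in electronic energy. It thought that opening the ring should help the products. The forecaster reasoned that the two groups on adjacent diene carbons should force a twist and limit conjugation. It concluded that the products should lie uphill of the reactant in electronic energy.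

Now we turn to the climb itself. Barriers are counted from the reactant at its lowest located minimum; unless something else is named they are given in electronic energy, in the gas phase, at ωB97M-V/def2-TZVP//B3LYP-D3(BJ)/def2-SVP. For this saddle point the calculation gives a 56.7 kcal/mol barrier in electronic energy above the reactant at its lowest located minimum at ωB97M-V/def2-TZVP//B3LYP-D3(BJ)/def2-SVP in the gas phase. The blind forecast of 49.0 kcal/mol for the barrier in electronic energy above the reactant at its lowest located minimum at ωB97M-V/def2-TZVP//B3LYP-D3(BJ)/def2-SVP in the gas phase was 7.7 kcal/mol too low.

Where else can we start the count? The path offers its own starting point, and from there we write a 56.7 kcal/mol barrier in electronic energy above the minimum at the reactant end of the path at ωB97M-V/def2-TZVP//B3LYP-D3(BJ)/def2-SVP in the gas phase.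

Next we keep the geometries and change the method. Keeping the structures of the saddle point and of the minima on both sides as B3LYP-D3(BJ)/def2-SVP gave them, the barrier in electronic energy above the reactant at its lowest located minimum in the gas phase is 55.6 kcal/mol at B3LYP-D3(BJ)/def2-SVP, 54.1 kcal/mol at B3LYP-D3(BJ)/6-31G(d), 54.4 kcal/mol at M06-2X/6-311+G(d,p), 62.9 kcal/mol at PBE0-D3(BJ)/def2-SVP and 56.7 kcal/mol at ωB97M-V/def2-TZVP. We can put the shifts on the board one at a time. Going from B3LYP-D3(BJ)/def2-SVP to B3LYP-D3(BJ)/6-31G(d)//B3LYP-D3(BJ)/def2-SVP, in electronic energy in the gas phase, lowers the barrier, counted from the reactant at its lowest located minimum, by 1.4 kcal/mol, and going from B3LYP-D3(BJ)/def2-SVP to M06-2X/6-311+G(d,p)//B3LYP-D3(BJ)/def2-SVP, in electronic energy in the gas phase, lowers the barrier, counted from the reactant at its lowest located minimum, by 1.2 kcal/mol. Going from B3LYP-D3(BJ)/def2-SVP to PBE0-D3(BJ)/def2-SVP//B3LYP-D3(BJ)/def2-SVP, in electronic energy in the gas phase, raises the barrier, counted from the reactant at its lowest located minimum, by 7.3 kcal/mol.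

Last we put one more set of shifts on the board. Going from the gas phase to a conductor-like polarizable continuum model of toluene at B3LYP-D3(BJ)/def2-SVP, in electronic energy, moves the barrier, counted from the reactant at its lowest located minimum, by 1.0 kcal/mol, which counts as about the same, and going from the gas phase to the SMD (solvation model based on density) continuum model of toluene at B3LYP-D3(BJ)/def2-SVP, in electronic energy, raises the barrier, counted from the reactant at its lowest located minimum, by 3.2 kcal/mol. The board takes a second pair. Going from the gas phase to a conductor-like polarizable continuum model of acetonitrile at B3LYP-D3(BJ)/def2-SVP, in electronic energy, raises the barrier, counted from the reactant at its lowest located minimum, by 1.6 kcal/mol, and going from the gas phase to the SMD (solvation model based on density) continuum model of acetonitrile at B3LYP-D3(BJ)/def2-SVP, in electronic energy, raises the barrier, counted from the reactant at its lowest located minimum, by 3.6 kcal/mol.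

That leaves the place where the step leads. The blind forecast of 9.0 kcal/mol for the reaction energy in electronic energy between the separate, relaxed molecules of the two sides at ωB97M-V/def2-TZVP//B3LYP-D3(BJ)/def2-SVP in the gas phase was 17.3 kcal/mol too low. We find a reaction energy in electronic energy between the separate, relaxed molecules of the two sides at ωB97M-V/def2-TZVP//B3LYP-D3(BJ)/def2-SVP in the gas phase that comes to 26.3 kcal/mol. We also note a reaction energy in electronic energy between the minima at the two ends of the path at ωB97M-V/def2-TZVP//B3LYP-D3(BJ)/def2-SVP in the gas phase that comes to 26.2 kcal/mol. The step carries a reaction energy in electronic energy between the minima at the two ends of the path at B3LYP-D3(BJ)/def2-SVP in the gas phase that comes to 30.7 kcal/mol.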